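How high is the barrier in this molecule, and what has to move to cross it? Start with the drawing: `[CH2:7]1[CH2:4][C@H:2]([CH2:5][CH2:1][C@@H:8]1[C:3](=O)OC)[NH:6]c1cnc2cc(c(cc2n1)OC)OC`. No bond forms or breaks: this is a cyclohexane ring passing out of its chair. The ring in question is the saturated one, C2-C5-C1-C8-C7-C4. C2 carries N6, an amine nitrogen linking the ring to a fused aromatic system with both methoxy groups on its far side. Across the ring, C8 carries C3, the carbonyl carbon of a methyl ester. C5, C1, C7 and C4 hold only hydrogens. OrbMol v2 (a neural network potential) provided structures and energies. The drawing fixes the configuration at C2 and C8 but leaves the ring's shape open. Where do the substituents point at the start? What shape does the ring reach? How deep does the puckering go, and what does the trip cost? N6 on C2 is equatorial and C3 on C8 is equatorial in the starting chair. The two minima are a chair and a twist-boat. The total pucker of the ring moves from 0.58 Å through 0.59 Å in the transition state to 0.78 Å. Barriers start from the starting minimum, as gas-phase electronic energy. Getting from the chair to the saddle point takes a 10.3 kcal/mol barrier. The path was traced from one starting conformer. Counted from the start, the final form is 5.6 kcal/mol higher. The potential approximates ωB97M-V with def2-TZVPD. The twist-boat sits behind a barrier of 4.7 kcal/mol for the way back. This is the first leg of a ring inversion; the way on to the other chair was not computed.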